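`FC(F)(F)[C:5]([O:8][CH2:4][C:2](C1CCCC1)=[CH2:1])=[NH:9]`

A: Start with the ring of the reacting atoms at the saddle point: six atoms, N9, C5, O8, C4, C2 and C1, in a chair. The step as drawn is `FC(F)(F)[C:5]([O:8][CH2:4][C:2](C1CCCC1)=[CH2:1])=[NH:9]>>FC(F)(F)[C:5](=[O:8])[NH:9][CH2:1][C:2](C1CCCC1)=[CH2:4]`.

B: What do you call it?

A: As drawn, from left to right, this step is a [3,3]-sigmatropic rearrangement of an allylic imidate to an amide (the Overman type).

B: Which bonds change, reading the two structures?

A: N9-C1 forms and O8-C4 breaks. C5-O8 rises to a double bond and N9-C5 drops to a single bond. C4-C2 rises to a double bond and C2-C1 drops to a single bond. The trifluoromethyl group stays on C5, and the five-membered carbon ring stays on C2.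

B: Where do the structures come from?

A: The saddle point and the minima on both sides were optimised at B3LYP-D3(BJ)/def2-SVP. Every other level is a single point on those geometries.

B: Two things are open, then. What does each other level do to the barrier, and how high is the barrier at each?

A: Energies need a convention. The setting, unless another is named: electronic energy, B3LYP-D3(BJ)/def2-SVP, the gas phase; a barrier is measured from the reactant at its lowest located minimum. Taking the other levels one by one, set against B3LYP-D3(BJ)/def2-SVP, B3LYP-D3(BJ)/def2-TZVP//B3LYP-D3(BJ)/def2-SVP lowers the barrier, counted from the reactant at its lowest located minimum, by 1.8 kcal/mol, both in electronic energy in the gas phase.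

B: And with the other functional?

A: Here there are two basis sets. Going to the first, set against B3LYP-D3(BJ)/def2-SVP, M06-2X/6-311+G(d,p)//B3LYP-D3(BJ)/def2-SVP raises the barrier, counted from the reactant at its lowest located minimum, by 5.8 kcal/mol, both in electronic energy in the gas phase. Going to the second, set against B3LYP-D3(BJ)/def2-SVP, M06-2X/6-31G(d)//B3LYP-D3(BJ)/def2-SVP raises the barrier, counted from the reactant at its lowest located minimum, by 6.8 kcal/mol, both in electronic energy in the gas phase.

B: Those are shifts. What are the barriers themselves?

A: Keeping the structures of the saddle point and of the minima on both sides as B3LYP-D3(BJ)/def2-SVP gave them, the barrier in electronic energy above the reactant at its lowest located minimum in the gas phase is 32.9 kcal/mol at B3LYP-D3(BJ)/def2-SVP, 31.1 kcal/mol at B3LYP-D3(BJ)/def2-TZVP, 38.7 kcal/mol at M06-2X/6-311+G(d,p) and 39.7 kcal/mol at M06-2X/6-31G(d).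

B: Now the reaction energies, with the levels in the same order.

A: The step starts from a -20.0 kcal/mol reaction energy in electronic energy between the reactant and the product, each at its lowest located minimum at B3LYP-D3(BJ)/def2-SVP in the gas phase. Next comes a -18.2 kcal/mol reaction energy in electronic energy between the reactant and the product, each at its lowest located minimum at B3LYP-D3(BJ)/def2-TZVP//B3LYP-D3(BJ)/def2-SVP in the gas phase. Then there is a -16.8 kcal/mol reaction energy in electronic energy between the reactant and the product, each at its lowest located minimum at M06-2X/6-311+G(d,p)//B3LYP-D3(BJ)/def2-SVP in the gas phase. The remaining level brings a -16.7 kcal/mol reaction energy in electronic energy between the reactant and the product, each at its lowest located minimum at M06-2X/6-31G(d)//B3LYP-D3(BJ)/def2-SVP in the gas phase.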